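Take `O=c1o[cH:4][cH:5][c:6](C(F)(F)F)[cH:2]1.CC(=O)[C:7]#[CH:9]>>CC(=O)[C:7]1=[CH:9][C@@H:2]2C(=O)O[C@H:4]1[CH:5]=[C:6]2C(F)(F)F` and ask which bonds have to be made and broken: C2-C9 and C4-C7 are the new ones, and no bond is lost outright. As drawn, from left to right, this step is a Diels-Alder reaction of a 2-pyrone with an alkyne.

What stands on the left? The pyrone `O=c1[cH:2][c:6](C(F)(F)F)[cH:5][cH:4]o1` is a six-membered ring of five carbons and one oxygen, with a carbonyl group on the carbon next to that ring oxygen. Going round from the oxygen, you meet C4, C5, C6 and C2, and C2 closes back to the carbonyl carbon. The alkyne `[CH:9]#[C:7]C(C)=O` is a ketone with four carbons: a methyl group, the carbonyl carbon, then C7 and C9, joined by the triple bond.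

What sits at the reacting atoms? C2 carries one hydrogen and is bonded to the carbonyl carbon of the ring. C4 carries one hydrogen and is bonded to the ring oxygen. C7 carries the acetyl group, and C9 carries one hydrogen. The trifluoromethyl group stands on C6, the neighbour of C2.

And on the right? The product `CC(=O)[C:7]1=[CH:9][C@@H:2]2C(=O)O[C@H:4]1[CH:5]=[C:6]2C(F)(F)F` is a bicyclic lactone with C2 and C4 as its bridgeheads, each a stereocentre in the drawing. Three bridges of two atoms join them: C9 and C7, C6 and C5, and the carbonyl carbon with the ring oxygen. C9-C7 is a double bond in the product, where the alkyne has a triple bond. C6-C5 rises to a double bond, while C2-C6 and C5-C4 each drop to a single bond.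

Reaction energies are differences between the separate, relaxed molecules of the two sides; electronic energies in the gas phase are used throughout; both levels are run on one set of geometries, from B3LYP-D3(BJ)/def2-SVP. The reaction energy of this step is -45.3 kcal/mol at B3LYP-D3(BJ)/def2-SVP, -38.0 kcal/mol at B3LYP-D3(BJ)/def2-TZVP: a shift of +7.3 kcal/mol. In this class, with 389 steps counted, shifts run from +6.3 kcal/mol to +8.0 kcal/mol in eight cases of ten, with a median of +7.0 kcal/mol; this step, one of those counted, lies inside that span. With a further step of this class in hand, the reaction energy at B3LYP-D3(BJ)/def2-TZVP is estimated as the one at B3LYP-D3(BJ)/def2-SVP plus 7.0 kcal/mol, allowing 1.0 kcal/mol (how far the span above reaches from its median); such a margin covers the move from one level to the other and says nothing of the error left at the second. Applied to this step, the rule turns -45.3 kcal/mol into -38.3 kcal/mol (plus 7.0 kcal/mol); the calculation at B3LYP-D3(BJ)/def2-TZVP has -38.0 kcal/mol, 0.3 kcal/mol away, inside the margin. B3LYP-D3(BJ)/def2-TZVP puts this step's reaction energy too high: on the same geometries ωB97M-V/def2-TZVP gives -46.4 kcal/mol.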